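What has to happen to the bonds in `CC[S+:5]([CH2:6][CH3:2])[CH-:1]C1CCC1>>[CH2:2]=[CH2:6].CC[S:5][CH2:1]C1CCC1`, and how high is the barrier of this step?

The bonds to be made and broken are these: H2-C1 forms, H2-C2 breaks and C6-S5 breaks. As drawn, from left to right, this step is an alpha',beta elimination of a free sulfonium ylide over five centres, the ylide carbon taking the beta hydrogen, giving an alkene and a sulfide. Take the single reactant, `CC[S+:5]([CH-:1]C1CCC1)[CH2:6][CH3:2]`, atom by atom. S5 carries the positive formal charge and holds three carbons: the methylene carbon of a separate ethyl group, C6 and C1. C1 is the ylide carbon, bonded to S5 and carrying the negative formal charge. It bears one hydrogen of its own and a cyclobutyl group, a four-membered ring of carbons attached through a single bond. C6 is a methylene carbon that links S5 to C2. C2 is the methyl end of that ethyl arm, and H2 is one of its three hydrogens. The chain from C1 runs through S5, C6 and C2 to H2. In the alkene `[CH2:2]=[CH2:6]`, C2-C6 rises to a double bond, and C2 and C6 are both methylene ends. In the sulfide `CC[S:5][CH2:1]C1CCC1`, the new H2-C1 bond makes C1 a neutral methylene carbon between S5 and the ring, and S5, now neutral, holds two carbons.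

Both barriers count from the reactant at its lowest located minimum, at B3LYP-D3(BJ)/def2-SVP, with geometries and harmonic frequencies of that level, as an ideal gas at 298.15 K and 1 atm; in this class one molecule passes through the saddle point. A free energy of activation holds more than the electronic barrier: the changes in zero-point energy and thermal enthalpy, and the entropy change times minus the temperature. This step's barrier goes from 11.9 kcal/mol in electronic energy to 10.8 kcal/mol in free energy: by -1.1 kcal/mol. In the 62 steps counted for this class the median correction is -1.9 kcal/mol, four in five from -2.4 kcal/mol to -1.3 kcal/mol; this step's correction lies over that range. The class's lesson for a further step: electronic barrier less 1.9 kcal/mol for the barrier in free energy; a margin of 0.6 kcal/mol covered at least four in five counted steps. Here: 11.9 kcal/mol less 1.9 kcal/mol leaves 10.0 kcal/mol, against 10.8 kcal/mol computed: 0.8 kcal/mol apart, outside the margin. This step's electronic barrier is better taken from ωB97M-V/def2-TZVP, which on the same geometries gives 21.5 kcal/mol.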